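The forecaster could see the structures and which bonds change, and it could see no number of the calculation. So I start where it started, with the drawing: `FC(F)(F)[C:4]([CH:7]=[C:8]=[O:5])=[O:9].COCC[C:10](C)=[O:1]>>COCC[C@@:10]1(C)[O:9][C:4](C(F)(F)F)=[CH:7][C:8](=[O:5])[O:1]1`. As drawn, from left to right, this step is a [4+2] cycloaddition of an alpha-oxoketene with a carbonyl compound to a 1,3-dioxin-4-one. Partner A is `[O:5]=[C:8]=[CH:7][C:4](=[O:9])C(F)(F)F`, which bears C4, O5, C7, C8 and O9, and partner B is `COCC[C:10](C)=[O:1]`, which bears O1 and C10.

Reading the drawing first. In partner A the chain runs from O9 through C4 and C7 to C8, with O5 on C8 and the trifluoromethyl group on C4. In partner B, O1 is double-bonded to C10, and C10 carries a methyl group and a chain ending in a methoxy group. Two bonds form, O9-C10 and C8-O1. The ring of the product has six atoms: C10, O9, C4, C7, C8 and O1. C4-C7 rises to a double bond. O9-C4 drops to a single bond. C7-C8 drops to a single bond. C10-O1 drops to a single bond. O5 stays on C8 as the carbonyl oxygen of the product.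

Now the forecaster's line of thought. The forecaster reasoned that the ketene carbon C8 would be the most electrophilic site of partner A. It reasoned that O1 would be the most nucleophilic site of partner B. The attack of O1 on C8 was thought to be the main interaction at the transition state, and the forecaster expected that bond to be partly made there. The forecaster expected O9-C10 to trail, because C10 should become electrophilic only as O1 donates. The forecaster concluded that the transition state would be early, with one bond partly formed and the other barely begun. The forecaster reasoned that the trifluoromethyl group should ease the barrier, and it reasoned that the ketone and the entropy of bringing two molecules together should push the barrier back up.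

On to the calculation, starting with the saddle point itself, which has a single imaginary frequency of 78i cm-1. For reference, the ring bonds finish the path with a C8-O1 distance of 1.38 Å at the product end of the path and an O9-C10 distance of 1.45 Å. The optimised saddle point has a C8-O1 distance of 1.92 Å at the transition state. The forecast of 1.80 Å for C8-O1 was 0.12 Å too short, which counts as a hit. The other new bond comes out with an O9-C10 distance of 2.42 Å. The forecast of 2.35 Å for O9-C10 was 0.07 Å too short, which counts as a hit.

Next, the energies. Unless something else is named, an energy here is an enthalpy at B3LYP-D3(BJ)/def2-SVP in the gas phase, and a barrier is counted from the separated molecules. Reshaping the molecules has a price: partner A needs 15.3 kcal/mol of electronic energy to distort partner A into its transition-state shape at B3LYP-D3(BJ)/def2-SVP in the gas phase. Partner B needs 5.5 kcal/mol of electronic energy to distort partner B into its transition-state shape at B3LYP-D3(BJ)/def2-SVP in the gas phase. Against these stands an electronic interaction energy of -24.1 kcal/mol between the two distorted partners at the transition state at B3LYP-D3(BJ)/def2-SVP in the gas phase. The calculation finds a barrier in enthalpy above the complex of the two partners at B3LYP-D3(BJ)/def2-SVP in the gas phase that comes to 5.5 kcal/mol. Then comes a barrier in enthalpy above the separated molecules at B3LYP-D3(BJ)/def2-SVP in the gas phase that comes to -2.2 kcal/mol; the blind forecast of 15.0 kcal/mol for the barrier in enthalpy above the separated molecules at B3LYP-D3(BJ)/def2-SVP in the gas phase was 17.2 kcal/mol too high. The depth of the complex is no sharp number here: in a double-zeta basis close partners borrow each other's basis functions, and that lowers both the complex and the transition state by a few kcal/mol against the separated molecules. The whole step comes with a reaction energy in enthalpy between the separate, relaxed molecules of the two sides at B3LYP-D3(BJ)/def2-SVP in the gas phase that comes to -27.8 kcal/mol.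

Last, the electrons and the bonds. By bond order is meant the Wiberg bond order in the IAO basis, by charge the IAO charge. Among the frontier orbitals, the gap from the HOMO of partner B to the LUMO of partner A, 4.5 eV, is smaller than the gap from the HOMO of partner A to the LUMO of partner B, 7.3 eV. On charge, partner A has taken up 0.21 e of charge at the transition state, and partner B has given up 0.21 e of charge at the transition state. The saddle point carries a bond order of 0.32 for C8-O1 at the transition state and a bond order of 0.07 for O9-C10. Inside partner A, the picture there has a bond order of 1.24 for C4-C7, a bond order of 1.40 for C7-C8 and a bond order of 1.65 for O9-C4. The ketene carbonyl shows a bond order of 2.02 for O5-C8, and the ketone carbonyl shows a bond order of 1.67 for C10-O1. C8-O1 stands at 32% of its change in bond order, and O9-C10 stands at 7% of its change in bond order. On average the two forming bonds stand at 19% of their change in bond order. The pair of new bonds has a synchronicity of 0.38 at the transition state. Of the stretching of the two forming bonds in the imaginary mode, C8-O1 makes up 55%. At the transition state, C8-O1 is further along than O9-C10. As for the place of the saddle point along the path, the blind forecast that the transition state would be early holds: the transition state is early.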